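`[CH:5]#[N+:6][O-:4].C[C:1](C)=[N:7]C(F)(F)F>>C[C:1]1(C)[O:4][N:6]=[CH:5][N:7]1C(F)(F)F`

`FC(F)(F)[C:5]#[N+:6][O-:4].C[C:1](C)=[N:7]C(F)(F)F>>C[C:1]1(C)[O:4][N:6]=[C:5](C(F)(F)F)[N:7]1C(F)(F)F`

Each of the two reactions drawn here, read from left to right, is a 1,3-dipolar cycloaddition of a nitrile oxide to an imine.

The imine is common to both reactions: C1 carries two methyl groups and is joined by a double bond to N7, and N7 carries a trifluoromethyl group. That group is a spectator in the drawing, attached to a reacting atom in both reactions and identical in both. The other partner in each case is a nitrile oxide, an open chain of three atoms, O4, N6 and C5, with a formal positive charge on N6, a formal negative charge on O4 and a triple bond between N6 and C5.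

In both reactions two bonds form. C5-N7 forms between the carbon end of the nitrile oxide and the imine nitrogen, and O4-C1 forms between the oxygen end and the imine carbon. No bond breaks as drawn. C5-N6 is a triple bond in the nitrile oxide and a double bond in the product; N7-C1 is a double bond in the imine and a single bond in the product.

The two members differ at one position, C5. In the hydrogen member C5 bears a hydrogen atom, and in the trifluoromethyl member it bears a trifluoromethyl group. The varied group thus sits directly on a reacting atom, one end of the new bond C5-N7.

Each product is a neutral five-membered ring, running O4, N6, C5, N7, C1 and back to O4, with the two methyl groups on C1. The product of the trifluoromethyl member carries two trifluoromethyl groups, on C5 and on N7.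

The geometries come from the gas phase for both media; gaps of 1.0 kcal/mol or less are left uncalled; every barrier below is an electronic energy at B3LYP-D3(BJ)/def2-SVP; the zero of both barriers is the separated molecules.

In the gas phase one finds a barrier of 8.8 kcal/mol for the hydrogen member and of 6.4 kcal/mol for the trifluoromethyl member; the gap is 2.4 kcal/mol, and the lower barrier is the trifluoromethyl member's.

In a conductor-like polarizable continuum model of acetonitrile the calculation gives 12.3 kcal/mol for the hydrogen member and 8.7 kcal/mol for the trifluoromethyl member; the trifluoromethyl member's is the lower by 3.6 kcal/mol.

Between the gas phase and the conductor-like model of acetonitrile the two barriers move by +3.5 kcal/mol (the hydrogen member) and +2.3 kcal/mol (the trifluoromethyl member); the gap between the two, counted as the trifluoromethyl member's barrier less the hydrogen member's, changes from -2.4 kcal/mol to -3.6 kcal/mol, by 1.2 kcal/mol.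

Over 67 counted pairs, made of 59 reactions of this class, a barrier's move has a median size of 2.5 kcal/mol, a gap's move one of 0.4 kcal/mol, and eight of ten gaps move by no more than 1.6 kcal/mol; of the 56 pairs whose gap is called in the gas phase, the order in the conductor-like model of acetonitrile is the same in 51, the reverse in none and too close to call in 5; this pair is among those counted.

As for a further pair of this class, the gap in the gas phase stands for the gap in the conductor-like model of acetonitrile, give or take 1.6 kcal/mol in eight cases of ten; against a gap's 0.4 kcal/mol, a barrier's own median move is 2.5 kcal/mol: twice as much or more; these numbers are on the change of medium alone, not on how true the continuum model is.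

Here the gap moves by 1.2 kcal/mol, which is within the allowance of 1.6 kcal/mol; the pair's order holds: the trifluoromethyl member has the lower barrier in the gas phase and in the conductor-like model of acetonitrile.

How often such an estimate holds was counted on some computed cases of the class; for further cases it may hold less often.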